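The bonds to be made in `C/[N:6]=[N+:4](\C)[N-:1]C(=O)C(F)(F)F.C[Se][CH:5]=[CH2:2]>>C[Se][C@H:5]1[N:6](C)[N:4](C)[N:1](C(=O)C(F)(F)F)[CH2:2]1` are N6-C5 and N1-C2; N6-N4 and C5-C2, both drawn as double bonds on the left, each drop to a single bond. The step drawn here, read from left to right, is a 1,3-dipolar cycloaddition of an azimine to an alkene. The azimine, `C/[N:6]=[N+:4](\C)[N-:1]C(=O)C(F)(F)F`, is an open chain of three nitrogen atoms, N6, N4 and N1. N6 stands at one end of the chain and bears a methyl group. The central atom, N4, bears a second methyl group and the formal positive charge. N1, at the other end, holds the formal negative charge and is bonded to the carbonyl carbon of a trifluoroacetyl group. The alkene, `[CH2:2]=[CH:5][Se]C`, has two different ends. C5, the carbon that meets N6, bears one hydrogen and a methylseleno group, attached through selenium. C2, the carbon that meets N1, is a methylene end. The product, `C[Se][C@@H:5]1[CH2:2][N:1](C(=O)C(F)(F)F)[N:4](C)[N:6]1C`, is a saturated five-membered ring with its atoms in the sequence N1, N4, N6, C5, C2, so three nitrogen atoms stand in a row and the two carbons lie next to each other. As drawn, the product carries formal charges on none of its atoms. C5 is a stereocentre in this ring, drawn as one configuration, and C2 is a ring methylene bonded to N1.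

Each barrier stands above the separated molecules; a solvent model enters by single points alone, on the geometries optimised in the gas phase; the barriers told here are electronic energies, all at B3LYP-D3(BJ)/def2-SVP. The path computed for this step runs through the endo saddle point. For this step a barrier of 4.6 kcal/mol in the gas phase stands beside one of 8.1 kcal/mol in a conductor-like polarizable continuum model of toluene; that makes a shift of +3.5 kcal/mol. Across the 203 steps counted in this class, the median shift of the barrier is +2.3 kcal/mol; eight of ten lie between +1.0 kcal/mol and +3.5 kcal/mol; this step, itself counted, lies at the upper edge of that span. Where a further step of this class comes in, the barrier in the conductor-like model of toluene is estimated as the one in the gas phase plus 2.3 kcal/mol, plus or minus 1.3 kcal/mol (so far does the span reach from its median); that margin is on the change of medium alone; more than half of the median shift is margin here (1.3 kcal/mol of 2.3 kcal/mol): the direction carries to a further step, the size much less so. Taking this step as the case, 4.6 kcal/mol plus 2.3 kcal/mol is 6.9 kcal/mol; the calculation in the conductor-like model of toluene gives 8.1 kcal/mol; the gap, 1.2 kcal/mol, lies inside the margin; without the 2.3 kcal/mol of the rule the gap is 3.5 kcal/mol. On the same geometries the more reliable ωB97M-V/def2-TZVP gives this step a gas-phase barrier of 13.8 kcal/mol.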